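Trust nothing yet; read the drawing. At the reactant end of the path there are two separate molecules, and nothing joins them. The step as drawn is `Br[C:7]#[N+:8][O-:2].COC(=O)[CH:1]=[C:3](C)C>>COC(=O)[C@@H:1]1[C:7](Br)=[N:8][O:2][C:3]1(C)C`.

The step drawn here, read from left to right, is a 1,3-dipolar cycloaddition of a nitrile oxide to an alkene.

Check the atoms one at a time. In the molecule with the bromine, C7 carries that bromine and is drawn with a triple bond to N8, and N8 carries O2, with the positive charge drawn on N8 and the negative charge on O2. In the other molecule, C1 carries the ester group and one hydrogen, C3 carries two methyl groups, and C1 and C3 share a double bond. On the right of the arrow C7 is joined to C1 and O2 is joined to C3, so a ring of five atoms closes: C1, C7, N8, O2, C3. Two bonds form, C7-C1 and O2-C3. C1-C3 drops to a single bond. C7-N8 is drawn double on the right, with the bromine still on C7. O2-N8 is drawn single on both sides.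

A drawing holds neither distances nor energies. Two conventions apply from here on. Unless something else is named, an energy here is an electronic energy at B3LYP-D3(BJ)/def2-SVP in the gas phase and a barrier is counted from the complex of the two partners. By bond order is meant the Wiberg bond order in the IAO basis.

Take C7 and C1, and O2 and C3, at a point on the climb: how far apart are they, and at what energy? The point at 25% of the stretch of the path in which the bonds change has an electronic energy at B3LYP-D3(BJ)/def2-SVP in the gas phase of 12.1 kcal/mol above the complex of the two partners, with 2.35 Å for C7-C1 (bond order 0.19), 2.37 Å for O2-C3 (0.16).

Where, then, does the transition state lie? The transition state is reached at 29% of the stretch of the path in which the bonds change. At the transition state the reacting atoms form a ring of five atoms. It is s-cis: the non-reacting carbonyl group on C1 has its oxygen on the same side of its bond to C1 as the double bond C1-C3.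

How high does the transition state stand? The calculation gives a barrier that comes to 12.2 kcal/mol above the complex of the two partners, in electronic energy at B3LYP-D3(BJ)/def2-SVP in the gas phase. Beside it stands a barrier that comes to 14.8 kcal/mol above the complex of the two partners, in electronic energy at ωB97M-V/def2-TZVP//B3LYP-D3(BJ)/def2-SVP in the gas phase.

Judged by the bond orders, is that transition state early or late? Early or late is judged here by the bond orders: on average the two forming bonds have come 23% of their way at the transition state (early under 40%, late over 60%), which makes it early; the place on the way, in per cent of the stretch, is a second measure.

The path has a single stage.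

What do C7-C1 and O2-C3 look like further along, past the saddle point? The point at 49% of the stretch of the path in which the bonds change has an electronic energy at B3LYP-D3(BJ)/def2-SVP in the gas phase of 7.8 kcal/mol above the complex of the two partners, with 2.05 Å for C7-C1 (bond order 0.51), 2.14 Å for O2-C3 (0.39).

At 49% of that stretch the path is not yet at its end: the energy there lies 47.7 kcal/mol above the minimum at the product end of the path. The step comes out with a reaction energy of -39.9 kcal/mol between the minima at the two ends of the path, in electronic energy at B3LYP-D3(BJ)/def2-SVP in the gas phase. B3LYP-D3(BJ)/def2-SVP puts this step's reaction energy too high: on the same geometries ωB97M-V/def2-TZVP gives -50.6 kcal/mol.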